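`FC(F)(F)OC[C:9](COC(F)(F)F)=[O+:7][O-:4].[OH2:5]>>FC(F)(F)OC[C:9](COC(F)(F)F)([O:7][OH:4])[OH:5]`

`C[C:9](C)=[O+:7][O-:4].[OH2:5]>>C[C:9](C)([O:7][OH:4])[OH:5]`

One class holds both reactions shown: taken from left to right as drawn, either one is an addition of the O-H bond of a single water or alcohol molecule across a carbonyl oxide, computed in the gas phase.

Both reactions share the same partner, water, and the same reacting atoms. On the left-hand side, the hydrogen member and the trifluoromethoxy member each have a carbonyl oxide beside that water: C9 is double-bonded to O7, O7 is singly bonded to O4, O7 carries a formal plus charge and O4 a formal minus charge. The water supplies O5 and H5. On the right-hand side of each stands one neutral molecule, in which C9 bears a hydroxy group and a hydroperoxy group.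

Reading across, the right-hand side has two bonds that the left-hand side lacks: C9-O5 forms and O4-H5 forms. O5-H5 breaks. C9-O7 drops to a single bond, and both formal charges are gone.

The one change between the members lies on the two carbons attached to C9. In the hydrogen member, these are the carbons of two methyl groups. In the trifluoromethoxy member, each of them carries a trifluoromethoxy group in place of one hydrogen, which makes two such groups per molecule. Each group sits one carbon away from C9, bound through its own oxygen to the carbon next to C9, and it has that same place on both sides of the reaction.

Only the kind of energy changes; level and medium stay B3LYP-D3(BJ)/def2-SVP and the gas phase; the structures of reactants and products were optimised once, at B3LYP-D3(BJ)/def2-SVP, and their harmonic frequencies come from that level too; a reaction energy is, for both members, the difference between the separate, relaxed molecules of the two sides, left-hand side subtracted from right-hand side; reaction energies are ranked with their signs, the more negative being the lower, and not ranked at 1.0 kcal/mol or less apart; in the free energies the temperature is 298.15 K and each molecule is an ideal gas at 1 atm; where two molecules become one, the free motion of two is traded for vibration in one, and the entropy so lost puts the reaction energy in free energy above the electronic one.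

The trifluoromethoxy member's reaction energy in electronic energy amounts to -50.3 kcal/mol, the hydrogen member's to -44.1 kcal/mol, so that the trifluoromethoxy member lies 6.2 kcal/mol lower.

In free energy the reaction energy of the trifluoromethoxy member is -36.2 kcal/mol and that of the hydrogen member -29.1 kcal/mol: a difference of 7.1 kcal/mol, and the trifluoromethoxy member lies lower.

On paper, the hydrogen member's reaction forwards and the trifluoromethoxy member's backwards add up to an exchange, whose energy is the hydrogen member's reaction energy less the trifluoromethoxy member's.

The step from electronic energy to free energy changes the reaction energy of the trifluoromethoxy member by +14.1 kcal/mol and that of the hydrogen member by +15.0 kcal/mol; that takes the difference from +6.2 kcal/mol to +7.1 kcal/mol: a change of 0.9 kcal/mol.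

For 132 pairs from 95 reactions of the class, the median shift of a reaction energy is 15.4 kcal/mol in size, the median change of a difference 0.7 kcal/mol; eight in ten differences change by 1.6 kcal/mol or less; a lower member is named in electronic energy in 87 pairs; in free energy that member stays lower in 79, gives way in 1, and the call is too close in 7; this pair is part of that count.

In the case of one more pair from this class, take the difference in free energy to be its value in electronic energy: within 1.6 kcal/mol of that value eight times out of ten; the ranking is kept in 79 of 87 ranked pairs; one reaction energy alone shifts by 15.4 kcal/mol in the median, at least double the 0.7 kcal/mol of a difference; the counts compare one setting with the other and give no verdict on the harmonic treatment.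

In this pair the difference changes by 0.9 kcal/mol, within the rule's 1.6 kcal/mol; in electronic energy as in free energy, the lower reaction energy belongs to the trifluoromethoxy member.

How often such an estimate holds was counted on some computed cases of the class; for further cases it may hold less often.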